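Question: in `[CH:7]#[N+:5][NH-:9].C=CC[CH:4]=[CH2:2]>>C=CC[C@@H:4]1[NH:9][N:5]=[CH:7][CH2:2]1`, which bonds between C7, C2, N9 and C4 have to be made, which have to be broken, and what stands on each side?

As drawn, from left to right, this step is a 1,3-dipolar cycloaddition of a nitrile imine to an alkene.

C7-C2 and N9-C4 are the two bonds to be made. No bond has to be broken outright: C2-C4 drops to a single bond, and C7-N5, drawn triple on the left, is drawn double on the right. The nitrile imine, `[CH:7]#[N+:5][NH-:9]`, is a chain of three atoms with a formal positive charge on N5 and a formal negative charge on N9; C7 and N9 each carry one hydrogen. The alkene, `C=CC[CH:4]=[CH2:2]`, is a chain of five carbons with a double bond at each end. Its reacting double bond joins the methylene end C2 to C4, and C4 carries an allyl group. The product, `C=CC[C@@H:4]1[NH:9][N:5]=[CH:7][CH2:2]1`, is a neutral five-membered ring of three carbons and two nitrogens. C4 is a stereocentre there, drawn with one configuration.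

In this class two molecules become one; everything here is at B3LYP-D3(BJ)/def2-SVP in the gas phase, the geometries and harmonic frequencies too; the two reaction energies told here are taken between the separate, relaxed molecules of the two sides, as the product side's energy less the reactant side's; each species counts as an ideal gas at 1 atm, 298.15 K. This step's reaction energy is -65.6 kcal/mol in electronic energy and -46.8 kcal/mol in free energy: a correction of +18.8 kcal/mol. The entropy term alone comes to +14.1 kcal/mol: the product is one molecule where two moved and turned freely, and that motion is now vibration; the rest of the correction, +4.7 kcal/mol, is zero-point energy and thermal enthalpy. Whatever the class, over 22,021 computed steps in which two molecules become one, the largest with 28 non-hydrogen atoms, the median of the corrections is +18.1 kcal/mol and four in five fall between +16.1 kcal/mol and +19.7 kcal/mol; without a class to go by, the estimate is the electronic reaction energy plus 18.1 kcal/mol, give or take 2.0 kcal/mol. The margin is too narrow for some kinds of joining, though, whose correction is only about 15 kcal/mol. Within the class, over 324 counted steps, the correction has its median at +19.0 kcal/mol; +18.1 kcal/mol to +20.4 kcal/mol holds four of five; this step's own correction lies inside that range. For a further step of the class: add 19.0 kcal/mol to its electronic reaction energy to obtain the one in free energy; margin 1.4 kcal/mol, as far as that range reaches from the median; neither margin says how accurate a reaction energy is at this level: each measures the spread of the correction. For this step the coarser estimate is -47.5 kcal/mol, the computed value -46.8 kcal/mol: 0.7 kcal/mol away, inside the coarser rule's margin of 2.0 kcal/mol. The class's rule on this step: -65.6 kcal/mol plus 19.0 kcal/mol gives -46.6 kcal/mol, 0.2 kcal/mol from the computed -46.8 kcal/mol, inside the class's margin of 1.4 kcal/mol; on this step the class's rule is the closer of the two.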